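What the forecaster could see was the drawn reaction, the bonds that change, the level and the medium; what it could not see was any number of the calculation. Drawn with labels on the reacting atoms, the step is `CN(C)C(=O)[C@@:9](C)([O:8][C:5](C)=[O:7])[CH3:6]>>C[C:5]([OH:7])=[O:8].CN(C)C(=O)[C:9](C)=[CH2:6]`. The step drawn here, read from left to right, is an ester pyrolysis (syn elimination of an acid from a carboxylic or carbonic ester). In the reactant, C9 carries O8, a methyl group, the dimethylamide group and C6, a second methyl carbon that bears H6. O8 is joined to the acetyl carbon C5, which also carries the carbonyl oxygen O7. Three bonds are drawn as forming or breaking: H6-O7 forms, while H6-C6 and C9-O8 break. In the drawn products, C6-C9 rises to a double bond, O8-C5 rises to a double bond and C5-O7 drops to a single bond. The reacting atoms form a ring of six atoms at the transition state.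

The forecaster reasoned that C9-O8 would stretch ahead of the hydrogen transfer. It pictured positive character building on C9 and negative character building on O8. The forecaster expected the methyl group on C9 to support that positive character. It reasoned that the amide carbonyl on C9 would withdraw electrons and counteract part of that support. The forecaster judged that the barrier should lie somewhat above that of a simple acetate on a tertiary carbon. It expected C9-O8 to be strongly stretched at the transition state because heterolysis would be advanced. The forecaster pictured H6 roughly midway between C6 and O7. It concluded that the transition state would be central overall because bond breaking would be advanced while the proton transfer would not.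

The energies come first. For these, what follows is free energy (harmonic, 1 M) at M06-2X/def2-TZVP on geometries from B3LYP-D3(BJ)/def2-SVP in the gas phase wherever nothing else is named, with each barrier counted from the reactant at its lowest located minimum. Between the two ends of the step, the calculation places a 3.2 kcal/mol reaction energy in free energy (harmonic, 1 M) between the separate, relaxed molecules of the two sides at M06-2X/def2-TZVP//B3LYP-D3(BJ)/def2-SVP in the gas phase. The climb from the reactant is a barrier in free energy (harmonic, 1 M) above the reactant at its lowest located minimum at M06-2X/def2-TZVP//B3LYP-D3(BJ)/def2-SVP in the gas phase that comes to 44.5 kcal/mol. The blind forecast of 41.0 kcal/mol for the barrier in free energy (harmonic, 1 M) above the reactant at its lowest located minimum at M06-2X/def2-TZVP//B3LYP-D3(BJ)/def2-SVP in the gas phase came out 3.5 kcal/mol too low.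

The geometry of the saddle point is the next question. The carbon-oxygen bond that breaks starts with C9-O8 measuring 1.46 Å at the reactant end of the path, and the optimised structure of the saddle point has C9-O8 measuring 2.15 Å at the transition state. For this distance, the forecast of 2.10 Å for C9-O8 came out 0.05 Å too short, which counts as a hit. The bond that H6 leaves starts with H6-C6 measuring 1.10 Å at the reactant end of the path and then appears with H6-C6 measuring 1.28 Å at the transition state. The new bond to H6 ends with H6-O7 measuring 0.98 Å at the product end of the path, and the computed saddle point has H6-O7 measuring 1.36 Å at the transition state. The forecast of 1.25 Å for H6-O7 came out 0.11 Å too short.

Bond orders give a second view of the same structure. Bond orders are Wiberg bond orders in the IAO basis and charges are IAO charges, at B3LYP-D3(BJ)/def2-SVP. The three drawn bonds appear with C9-O8 with a bond order of 0.26 at the transition state, H6-C6 with a bond order of 0.51 and H6-O7 with a bond order of 0.33. The remaining bonds of the ring appear with C6-C9 with a bond order of 1.32, O8-C5 with a bond order of 1.48 and C5-O7 with a bond order of 1.40. Measured against the two ends of the path, C9-O8 stands at 71% of its change in bond order, H6-C6 stands at 47% of its change in bond order, and H6-O7 stands at 41% of its change in bond order. C9-O8 is further along than H6-O7 at the transition state, and the calculation adds a synchronicity of 0.83 at the transition state. Along the path the bonds change in one stage. On average the three forming and breaking bonds stand at 53% of their change in bond order at the transition state. Concerning the place of the saddle point on the path, the blind forecast that the transition state would be central holds: the saddle point is central.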